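A benzene ring and a pyrrole ring, joined through a chain that runs across an amide, make up this molecule: `c1ccn([c:6]1[CH2:4][N:1]([CH2:2]C)[C:3](COc1ccc(cc1)C)=[O:5])C`. The benzene ring carries a methyl group and, opposite it, an ether oxygen. That oxygen leads through a methylene group to the carbonyl carbon C3, which bears O5 and N1. N1 holds an ethyl group, attached through C2, and a methylene carbon, C4, that links it to C6 of the pyrrole ring, whose own nitrogen carries a methyl group. The motion is a rotation around the bond from carbon to nitrogen of a tertiary amide. On this bond C3 brings O5 and the methylene of the ether arm, while N1 brings C2 and C4. The structures and energies were produced by a neural network potential, OrbMol v2. The drawing leaves several matters open. Which of C2 and C4 faces O5, and does that change? Where do the two arms at N1 pass the carbonyl plane? Does N1 keep its three bonds in one plane, and how far does C3-N1 stretch? Do the arms at N1 stay still during the turn? What does the passage cost in energy? The geometry at the three points comes first. C2 and C4 trade places: C2 is on the side of O5 in the form it leaves, C4 in the form it reaches. At the saddle point C2 and C4 straddle the carbonyl plane and lean toward O5. At the transition state the torsion angle O5-C3-N1-C2 comes to 62°; it is about -10° in the form it leaves and about 165° in the form it reaches. The torsion O5-C3-N1-C4 reads -68° at the saddle point, against about 180° in the form it leaves and about 5° in the form it reaches. C3-N1 moves from 1.37 Å through 1.44 Å at the saddle to 1.37 Å. In the form it leaves the sum of the three bond angles at N1 is 360°, at the saddle point about 340°, in the form it reaches 358°. C3-O5 goes from 1.22 Å in the form it leaves to 1.20 Å at the saddle and to 1.21 Å in the form it reaches. A turn about C2-N1 comes with the motion, and a turn about N1-C4 comes with the motion. The dihedral angle C2-N1-C4-C6 reads 170° in the transition structure, against about 120° in the form it leaves and about 120° in the form it reaches. Barriers count from the first minimum, in gas-phase electronic energy, save where noted. The rotation crosses a 13.6 kcal/mol barrier in electronic energy. The path was followed from a single initial conformer. The step ends 3.8 kcal/mol above its start in electronic energy. The form reached faces 9.8 kcal/mol in electronic energy for the reverse step. OrbMol v2 imitates ωB97M-V/def2-TZVPD. Adding thermal terms gives a barrier of 12.9 kcal/mol in free energy (298 K, one atmosphere, Grimme's treatment of low modes). In free energy at 298 K, end minus start is 3.4 kcal/mol. Just one of the two ways over the top was computed.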